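What exactly is "the barrier" of this step, when one saddle point can be quoted with several numbers?

Start with the drawing: `C[CH2:7][OH:5].C[C@H](c1ccncc1)[CH:9]=[O:8]>>C[CH:7]=[O:5].C[C@H](c1ccncc1)[CH2:9][OH:8]`. On the left, C7 carries a methyl group, O5 and H7, and O5 carries H5. In the other molecule, C9 is double-bonded to O8 and stands next to a carbon that bears a methyl group and a pyridine ring. Comparing the two sides, the H7-C9 and H5-O8 bonds form, while the H7-C7 and O5-H5 bonds break. C7-O5 rises to a double bond, and C9-O8 drops to a single bond.

As drawn, from left to right, this step is an uncatalysed transfer of two hydrogens from an alcohol to a carbonyl group.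

The forecaster pictured a single motion in which H7 would move with its electron pair and H5 would move as a proton. It reasoned that nothing acidic, basic or metallic was present to help, and that the gas phase would offer no help either. The forecaster expected the barrier to pay for bending two hydrogens into bridging positions and for a separation of charge. It judged such a direct exchange to be slow by nature. On the energy balance, the forecaster reasoned that the branched aldehyde would be a little better off as a carbonyl than acetaldehyde. It expected the swap to cost a small amount for that reason. It argued that the pyridine ring should counteract this only slightly. The forecaster concluded that the step would be close to thermoneutral and uphill.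

Now for the numbers, beginning with a convention: unless something else is named, barriers are counted from the separated molecules and given in electronic energy, in the gas phase, at ωB97M-V/def2-TZVP//B3LYP-D3(BJ)/def2-SVP. For this saddle point the calculation gives a barrier of 26.8 kcal/mol at ωB97M-V/def2-TZVP//B3LYP-D3(BJ)/def2-SVP in the gas phase, in electronic energy, above the separated molecules.

The blind forecast of 38.0 kcal/mol for the barrier in electronic energy above the separated molecules at ωB97M-V/def2-TZVP//B3LYP-D3(BJ)/def2-SVP in the gas phase came out 11.2 kcal/mol too high.

Keep the structures as they are and change the method, and the same saddle point carries other numbers. On the geometries optimised at B3LYP-D3(BJ)/def2-SVP, the saddle point's and those of the minima on both sides, the barrier in electronic energy above the separated molecules in the gas phase comes to 18.9 kcal/mol at B3LYP-D3(BJ)/def2-SVP, 23.0 kcal/mol at B3LYP-D3(BJ)/def2-TZVP, 25.1 kcal/mol at M06-2X/6-31G(d), 25.6 kcal/mol at ωB97X-D/def2-TZVP and 26.8 kcal/mol at ωB97M-V/def2-TZVP.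

Each of these can be set against the level that supplied the geometries. For the larger basis with the same functional, from B3LYP-D3(BJ)/def2-SVP to B3LYP-D3(BJ)/def2-TZVP//B3LYP-D3(BJ)/def2-SVP the barrier, counted from the separated molecules, rises by 4.1 kcal/mol; both barriers are in electronic energy in the gas phase. Turning to the second functional, from B3LYP-D3(BJ)/def2-SVP to M06-2X/6-31G(d)//B3LYP-D3(BJ)/def2-SVP the barrier, counted from the separated molecules, rises by 6.2 kcal/mol; both barriers are in electronic energy in the gas phase. The third comparison runs this way: from B3LYP-D3(BJ)/def2-SVP to ωB97X-D/def2-TZVP//B3LYP-D3(BJ)/def2-SVP the barrier, counted from the separated molecules, rises by 6.7 kcal/mol; both barriers are in electronic energy in the gas phase.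

That leaves the question of where the step leads.

The step has a -1.4 kcal/mol reaction energy at ωB97M-V/def2-TZVP//B3LYP-D3(BJ)/def2-SVP in the gas phase, in electronic energy, between the minima at the two ends of the path.

The same path shows a -1.2 kcal/mol reaction energy at B3LYP-D3(BJ)/def2-SVP in the gas phase, in electronic energy, between the minima at the two ends of the path.

The two sides show a -1.9 kcal/mol reaction energy at ωB97M-V/def2-TZVP//B3LYP-D3(BJ)/def2-SVP in the gas phase, in electronic energy, between the separate, relaxed molecules of the two sides.

The blind forecast of 2.0 kcal/mol for the reaction energy in electronic energy between the separate, relaxed molecules of the two sides at ωB97M-V/def2-TZVP//B3LYP-D3(BJ)/def2-SVP in the gas phase came out 3.9 kcal/mol too high.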